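What can be read off the drawing before any energy is known? The diene `[CH2:5]=[CH:2]/[CH:3]=[CH:9]/F` carries a fluorine on its terminal carbon C9, while the other terminus, C5, is a plain methylene end. Its partner `[CH2:7]=[CH2:1]` bears only hydrogens on C7 and C1. In the step C5-C7 forms and C9-C1 forms. Inside the diene C2-C3 rises to a double bond, while C5-C2 drops to a single bond and C3-C9 drops to a single bond. C7-C1 drops to a single bond as well. The product `F[C@@H]1C=CCCC1` is a six-membered ring with the fluorine on a saturated carbon next to the remaining double bond.

What would one expect from that alone? The forecaster reasoned that two pi bonds are traded for two sigma bonds, so the step should release a good deal of energy. It reasoned that the fluorine should lose its conjugation with the diene on saturation, so the release should be slightly weaker than in the unsubstituted case. For the barrier, the forecaster thought that an unsubstituted alkene partner would leave the fluorine with only a slight electronic effect. It expected the barrier to lie a little above that of the unsubstituted diene.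

Before a number can mean anything, its convention has to be known: the level is ωB97M-V/def2-TZVP//B3LYP-D3(BJ)/def2-SVP in the gas phase and the energies are given in electronic energy, unless something else is named; a barrier is counted from the separated molecules. How high is the climb, then? For this saddle point, a ring of six reacting atoms, the calculation finds a barrier in electronic energy above the separated molecules at ωB97M-V/def2-TZVP//B3LYP-D3(BJ)/def2-SVP in the gas phase that comes to 21.5 kcal/mol. The blind forecast of 23.0 kcal/mol for the barrier in electronic energy above the separated molecules at ωB97M-V/def2-TZVP//B3LYP-D3(BJ)/def2-SVP in the gas phase lies 1.5 kcal/mol over the calculated value and counts as a hit. And where does the step end? The product side shows a -49.5 kcal/mol reaction energy in electronic energy between the separate, relaxed molecules of the two sides at ωB97M-V/def2-TZVP//B3LYP-D3(BJ)/def2-SVP in the gas phase. On the energy of reaction: the blind forecast of -39.0 kcal/mol for the reaction energy in electronic energy between the separate, relaxed molecules of the two sides at ωB97M-V/def2-TZVP//B3LYP-D3(BJ)/def2-SVP in the gas phase lies 10.5 kcal/mol over the calculated value.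

From where else can the count start? The two partners form a complex, and from there the computed result is a barrier in electronic energy above the complex of the two partners at ωB97M-V/def2-TZVP//B3LYP-D3(BJ)/def2-SVP in the gas phase that comes to 21.3 kcal/mol.

What do other levels say of the same geometries? Set side by side, the barrier in electronic energy above the separated molecules in the gas phase, always with the saddle point and the minima on both sides as optimised at B3LYP-D3(BJ)/def2-SVP, comes to 15.5 kcal/mol at B3LYP-D3(BJ)/def2-SVP, 18.8 kcal/mol at M06-2X/6-311+G(d,p), 15.9 kcal/mol at PBE0-D3(BJ)/def2-TZVP, 21.1 kcal/mol at ωB97X-D/6-311+G(d,p) and 21.5 kcal/mol at ωB97M-V/def2-TZVP. Against the level of the geometry itself, going from B3LYP-D3(BJ)/def2-SVP to PBE0-D3(BJ)/def2-TZVP//B3LYP-D3(BJ)/def2-SVP, in electronic energy in the gas phase, moves the barrier, counted from the separated molecules, by 0.3 kcal/mol, which counts as about the same. Next, going from B3LYP-D3(BJ)/def2-SVP to M06-2X/6-311+G(d,p)//B3LYP-D3(BJ)/def2-SVP, in electronic energy in the gas phase, raises the barrier, counted from the separated molecules, by 3.3 kcal/mol. Finally, going from B3LYP-D3(BJ)/def2-SVP to ωB97X-D/6-311+G(d,p)//B3LYP-D3(BJ)/def2-SVP, in electronic energy in the gas phase, raises the barrier, counted from the separated molecules, by 5.6 kcal/mol.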